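Seeing the two structures, the forecaster thought of a ketene adding across an aldehyde carbonyl to close a four-membered ring. Partner A is `O=[C:6]=[CH:7]Cl`, which bears C6 and C7, and partner B is `[O:2]=[CH:9]C1CCC1`, which bears O2 and C9. C6 sits between the ketene oxygen and C7, and C7 carries the chlorine. C9 is the aldehyde carbon and carries the cyclobutane ring, and O2 is its oxygen. Two bonds form, C6-O2 and C7-C9. Nothing leaves: every atom of both starting materials ends up in the product, a four-membered lactone with the chlorine and the cyclobutyl group on neighbouring ring carbons.

The forecaster reasoned that C6 should be starved of electrons between its two double bonds. The chlorine on C7 was thought to sharpen that hunger. The aldehyde oxygen should be the natural nucleophile to go after it. From the structures one would expect a concerted but lopsided event. C6-O2 should lead and should be well along at the transition state. The forecaster reasoned that C7-C9 would trail, since it would join two carbons that would both be poor partners at that point (probably a mistaken premise, as attack by O2 on C6 makes C7 more nucleophilic and C9 more electrophilic) and since the chlorine and the cyclobutyl group would get in each other's way. The forecaster argued that closing a four-membered ring from two separate molecules would be demanding. It reasoned that the electron-poor ketene would ease the cost. The forecaster inferred a figure for the barrier from that balance. The forecaster averaged a late leading bond against a trailing one that had hardly begun and judged the transition state central.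

On the computed surface, the path runs in one stage, through a saddle point with a single imaginary frequency of 297i cm-1. Start with the carbon-oxygen contact, where the optimised structure has C6-O2 measuring 1.66 Å at the transition state. The forecast of 1.75 Å for C6-O2 came out 0.09 Å too long, which counts as a hit. The carbon-carbon contact in that structure comes out as C7-C9 measuring 2.45 Å. For that distance, the forecast of 2.35 Å for C7-C9 came out 0.10 Å too short, which counts as a hit. For scale, the product has C6-O2 measuring 1.37 Å at the product end of the path and C7-C9 measuring 1.54 Å. The motion across the saddle point is shared out between the two contacts: C6-O2 makes up 75% of the stretching of the two forming bonds in the imaginary mode, and C7-C9 makes up 25% of the stretching of the two forming bonds in the imaginary mode.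

Distances only go so far for a chemist who wants to know how much bonding is there. Bond orders are Wiberg bond orders in the IAO basis and charges are IAO charges, at B3LYP-D3(BJ)/def2-SVP. The two new bonds show a bond order of 0.54 for C6-O2 at the transition state and a bond order of 0.25 for C7-C9. The two old multiple bonds stand at a bond order of 1.36 for C7-C6 and a bond order of 1.43 for C9-O2. Put as progress, C6-O2 has made 49% of its change in bond order, and C7-C9 has made 26% of its change in bond order. On average the two forming bonds stand at 38% of their change in bond order. The blind forecast that the transition state would be central does not hold: the transition state is early.

Which way does electron density move between the two molecules? The orbitals come first: the gap from the HOMO of partner B to the LUMO of partner A at B3LYP-D3(BJ)/def2-SVP, 4.7 eV, is smaller than the gap from the HOMO of partner A to the LUMO of partner B at B3LYP-D3(BJ)/def2-SVP, 5.7 eV. At the saddle point itself, partner B has given up 0.13 e of charge at the transition state. On the aldehyde oxygen, the reactant end has a charge of -0.38 e on O2 at the reactant end of the path, and the saddle point has a charge of -0.32 e on O2 at the transition state.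

That leaves the energy. For what comes now, unless something else is named, an energy here is a free energy (harmonic, 1 M) at B3LYP-D3(BJ)/def2-TZVP on geometries from B3LYP-D3(BJ)/def2-SVP in the gas phase, and a barrier is counted from the complex of the two partners. The step as a whole has a reaction energy in free energy (harmonic, 1 M) between the minima at the two ends of the path at B3LYP-D3(BJ)/def2-TZVP//B3LYP-D3(BJ)/def2-SVP in the gas phase that comes to -19.5 kcal/mol. Bending each molecule into its saddle-point shape has a price, and the electronic distortion energy of partner B at B3LYP-D3(BJ)/def2-SVP in the gas phase, 4.9 kcal/mol, is smaller than that of partner A, 21.6 kcal/mol. The bill for reaching the saddle point has three entries: the 21.6 kcal/mol of electronic energy to distort partner A, the 4.9 kcal/mol of electronic energy to distort partner B and the electronic interaction energy of -15.6 kcal/mol between them add up to the barrier of 10.9 kcal/mol in electronic energy above the separated molecules at B3LYP-D3(BJ)/def2-SVP in the gas phase. On the free-energy scale, the climb comes out as a barrier of 22.3 kcal/mol in free energy (harmonic, 1 M) above the complex of the two partners at B3LYP-D3(BJ)/def2-TZVP//B3LYP-D3(BJ)/def2-SVP in the gas phase. The blind forecast of 31.0 kcal/mol for the barrier in free energy (harmonic, 1 M) above the complex of the two partners at B3LYP-D3(BJ)/def2-TZVP//B3LYP-D3(BJ)/def2-SVP in the gas phase came out 8.7 kcal/mol too high.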